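`C[N:8]1O[C@@H:6]1[O:1][CH3:9]`

Which bonds have to be made and broken around C9, N8, C6 and O1 in this step, `C[N:8]1O[C@@H:6]1[O:1][CH3:9]>>C[N:8](O[CH:6]=[O:1])[CH3:9]`?

A carbon-nitrogen bond forms, a carbon-nitrogen bond breaks, a carbon-oxygen bond breaks and a carbon-oxygen single bond becomes a double bond: this pattern the step shares with the other members of its class, steps that start from one molecule, all from two public data sets, all recomputed alike. The class takes in which changing bonds share an atom and leaves out all else in a structure; in size the members go up to 10 non-hydrogen atoms.

Let us take the drawing slowly, beginning with the reactant, `[CH3:9][O:1][C@H:6]1O[N:8]1C`. Its core is a three-membered ring made of N8, C6 and an oxygen atom that carries no label. Outside the ring, N8 bears a methyl group. C6 bears one hydrogen and O1, and it is the stereocentre marked in the drawing. O1 links C6 to the methyl carbon C9, which makes a methoxy group on the ring.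

Now to the labelled bonds. C9-O1 breaks, and C9-N8 forms as the new bond, which hands the methyl carbon C9 from oxygen to nitrogen. C6-N8 breaks, and that opens the three-membered ring. C6-O1 rises to a double bond. At the saddle point, the reacting atoms form a ring of four atoms.

The product, `C[N:8]([CH3:9])O[CH:6]=[O:1]`, is open-chain: N8 now bears two methyl groups, and C6 now carries a double bond to O1.

Barriers from the minimum at the reactant end of the path, in electronic energy, in the gas phase, on geometries optimised at B3LYP-D3(BJ)/def2-SVP. 66.4 kcal/mol at B3LYP/def2-SVP, 65.5 kcal/mol at B3LYP-D3(BJ)/def2-SVP: this step's barrier moves by -0.9 kcal/mol between the two. The class's own record, 128 steps computed alike: a median move of -0.9 kcal/mol, eight of ten from -2.0 kcal/mol to -0.4 kcal/mol: this step lies inside that span. The class moves by -0.9 kcal/mol in the median, by less than its allowance; on a single step the median may help or not; for a next step of this class computed alike, add the class's median to its barrier at B3LYP/def2-SVP and allow 1.1 kcal/mol either way for the barrier at B3LYP-D3(BJ)/def2-SVP: eight of ten or more of the counted steps lay inside. With nothing added this step's barriers at B3LYP/def2-SVP and at B3LYP-D3(BJ)/def2-SVP lie 0.9 kcal/mol apart; adding the median gives 65.5 kcal/mol and leaves 0.0 kcal/mol: within the allowance. This step belongs to the 128 steps counted.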